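A: In the reaction `CC(C)[C@@H:4]1[C:1](C)=[CH:8][C:6]1=O>>CC(C)/[CH:4]=[C:1](\C)[CH:8]=[C:6]=O`, C4 carries an isopropyl group and a hydrogen, C1 carries a methyl group, C8 carries a hydrogen, and C6 is the carbonyl carbon.

B: Do those groups stand on bonds that change?

A: The isopropyl group stands on C4, an end of both C6-C4 and C1-C4. The methyl group stands on C1, an end of both C1-C4 and C8-C1.

B: And what happens to those bonds?

A: C6-C4 breaks. C6-C8 rises to a double bond, C1-C4 rises to a double bond, and C8-C1 drops to a single bond. The oxygen stays on C6 throughout.

B: The reactant has a four-membered ring, and the product has no ring at all. What kind of step is this?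

A: As drawn, from left to right, this step is an electrocyclic ring opening of a cyclobutenone to a vinylketene.

B: How high is the barrier? And does one figure describe it, or does it depend on the zero, the level and the medium?

A: Take one convention to begin with. Barriers are counted from the reactant at its lowest located minimum; unless something else is named they are given in electronic energy, in the gas phase, at ωB97M-V/def2-TZVP//B3LYP-D3(BJ)/def2-SVP. The step has a barrier of 29.3 kcal/mol in electronic energy above the reactant at its lowest located minimum at ωB97M-V/def2-TZVP//B3LYP-D3(BJ)/def2-SVP in the gas phase.

B: The path has a minimum of its own at the reactant end. What comes out when the count starts there?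

A: Counted that way, the same saddle point has a barrier of 28.8 kcal/mol in electronic energy above the minimum at the reactant end of the path at ωB97M-V/def2-TZVP//B3LYP-D3(BJ)/def2-SVP in the gas phase.

B: Now hold the structures and vary the level. What does each level give?

A: Keeping the structures of the saddle point and of the minima on both sides as B3LYP-D3(BJ)/def2-SVP gave them, the barrier in electronic energy above the reactant at its lowest located minimum in the gas phase is 26.6 kcal/mol at B3LYP-D3(BJ)/def2-SVP, 26.9 kcal/mol at B3LYP-D3(BJ)/6-31G(d), 30.5 kcal/mol at M06-2X/6-31G(d), 30.2 kcal/mol at ωB97X-D/6-311+G(d,p) and 29.3 kcal/mol at ωB97M-V/def2-TZVP.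

B: Set those against the level that supplied the geometries. What happens if we keep the functional and change the basis set?

A: For that pair, in electronic energy in the gas phase, the change from B3LYP-D3(BJ)/def2-SVP to B3LYP-D3(BJ)/6-31G(d)//B3LYP-D3(BJ)/def2-SVP moves the barrier, counted from the reactant at its lowest located minimum, by 0.3 kcal/mol, which counts as about the same.

B: And the next two levels in the row?

A: Taking the first of them, in electronic energy in the gas phase, the change from B3LYP-D3(BJ)/def2-SVP to M06-2X/6-31G(d)//B3LYP-D3(BJ)/def2-SVP raises the barrier, counted from the reactant at its lowest located minimum, by 3.9 kcal/mol. For the second, in electronic energy in the gas phase, the change from B3LYP-D3(BJ)/def2-SVP to ωB97X-D/6-311+G(d,p)//B3LYP-D3(BJ)/def2-SVP raises the barrier, counted from the reactant at its lowest located minimum, by 3.6 kcal/mol.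

B: Add a continuum solvent last. There are two solvents, each with two models. What does the first solvent do with its first model?

A: Here, going from the gas phase to a conductor-like polarizable continuum model of toluene at B3LYP-D3(BJ)/def2-SVP, in electronic energy, moves the barrier, counted from the reactant at its lowest located minimum, by 0.9 kcal/mol, which counts as about the same. With its second model, going from the gas phase to the SMD (solvation model based on density) continuum model of toluene at B3LYP-D3(BJ)/def2-SVP, in electronic energy, moves the barrier, counted from the reactant at its lowest located minimum, by 1.0 kcal/mol, which counts as about the same.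

B: And the other solvent?

A: With its first model, going from the gas phase to a conductor-like polarizable continuum model of acetonitrile at B3LYP-D3(BJ)/def2-SVP, in electronic energy, raises the barrier, counted from the reactant at its lowest located minimum, by 1.6 kcal/mol. With the second, going from the gas phase to the SMD (solvation model based on density) continuum model of acetonitrile at B3LYP-D3(BJ)/def2-SVP, in electronic energy, raises the barrier, counted from the reactant at its lowest located minimum, by 1.7 kcal/mol.

B: Where does the step lead?

A: The step has a 1.7 kcal/mol reaction energy in electronic energy between the minima at the two ends of the path at B3LYP-D3(BJ)/def2-SVP in the gas phase. It shows a 3.0 kcal/mol reaction energy in electronic energy between the minima at the two ends of the path at ωB97M-V/def2-TZVP//B3LYP-D3(BJ)/def2-SVP in the gas phase.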